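What sits on the reacting atoms? The step as drawn is `CO[c:8]1o[cH:7][cH:6][cH:4]1.CCOC(=O)C[CH:5]=[O:3]>>CCOC(=O)C[C@@H:5]1[C@H:7]2O[C@:8](OC)([CH:4]=[CH:6]2)[O:3]1`. In the five-membered ring the methoxy group sits on C8, which is bonded to the ring oxygen and to C4. C7 stands on the other side of that ring oxygen and carries a hydrogen. The aldehyde carbon C5 carries a hydrogen and a methylene that leads to the ester group. The two bonds that must form are C7-C5 and C8-O3. C5-O3 drops to a single bond, and C6-C4 rises to a double bond.

The step drawn here, read from left to right, is a hetero-Diels-Alder reaction of a diene with a heterodienophile.

The transition state in the calculation is endo, and its reacting atoms form a ring of six atoms.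

What could be said of the barrier from the drawing alone? The forecaster reasoned that the methoxy group should push density onto C7 and that the ester group should activate the carbonyl at C5. The forecaster expected this pairing to lower the barrier. It reasoned that the furan ring would still give up its stabilization and that a carbonyl would be a poorer partner than an alkene.

For the overall energy, the forecaster reasoned that a carbon-oxygen double bond and a ring double bond would be traded for a carbon-carbon single bond and a carbon-oxygen single bond. It expected a stabilized centre at C8 with three oxygens to offset the lost ring stabilization. The bicyclic bridge should take some of that back, and the product should end below the separated reactants.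

Before any number means anything, one has to ask which energy and which zero are meant. Unless the sentence names something else, read every energy as electronic energy at ωB97M-V/def2-TZVP on geometries from B3LYP-D3(BJ)/def2-SVP in the gas phase and every barrier as measured from the separated molecules.

How high, then, is the bare saddle point? The calculation places it at a barrier of 12.2 kcal/mol at ωB97M-V/def2-TZVP//B3LYP-D3(BJ)/def2-SVP in the gas phase, in electronic energy, above the separated molecules. The blind forecast of 21.0 kcal/mol for the barrier in electronic energy above the separated molecules at ωB97M-V/def2-TZVP//B3LYP-D3(BJ)/def2-SVP in the gas phase came out 8.8 kcal/mol too high.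

What does zero-point motion do to that figure? With it comes a barrier of 14.3 kcal/mol at ωB97M-V/def2-TZVP//B3LYP-D3(BJ)/def2-SVP in the gas phase, in electronic energy with zero-point energy, above the separated molecules. The enthalpy question is answered by a barrier of 13.4 kcal/mol at ωB97M-V/def2-TZVP//B3LYP-D3(BJ)/def2-SVP in the gas phase, in enthalpy, above the separated molecules.

The free energy of activation is the difference in Gibbs free energy between the transition state and the reactants. A first answer for it is a barrier of 28.7 kcal/mol at ωB97M-V/def2-TZVP//B3LYP-D3(BJ)/def2-SVP in the gas phase, in free energy (harmonic, 1 atm), above the separated molecules. What of the soft vibrations? Their separate treatment gives a barrier of 29.1 kcal/mol at ωB97M-V/def2-TZVP//B3LYP-D3(BJ)/def2-SVP in the gas phase, in free energy (low modes after Grimme, 1 atm), above the separated molecules. And how much hangs on the standard state? One answer is a barrier of 26.8 kcal/mol at ωB97M-V/def2-TZVP//B3LYP-D3(BJ)/def2-SVP in the gas phase, in free energy (harmonic, 1 M), above the separated molecules. The final variant is a barrier of 27.2 kcal/mol at ωB97M-V/def2-TZVP//B3LYP-D3(BJ)/def2-SVP in the gas phase, in free energy (low modes after Grimme, 1 M), above the separated molecules.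

Where does the step lead? The calculation finds a -8.5 kcal/mol reaction energy at ωB97M-V/def2-TZVP//B3LYP-D3(BJ)/def2-SVP in the gas phase, in electronic energy, between the separate, relaxed molecules of the two sides. The blind forecast of -9.0 kcal/mol for the reaction energy in electronic energy between the separate, relaxed molecules of the two sides at ωB97M-V/def2-TZVP//B3LYP-D3(BJ)/def2-SVP in the gas phase came out 0.5 kcal/mol too low, which counts as a hit. The step also has a -1.2 kcal/mol reaction energy at ωB97M-V/def2-TZVP//B3LYP-D3(BJ)/def2-SVP in the gas phase, in electronic energy, between the minima at the two ends of the path. It further has a 5.9 kcal/mol reaction energy at B3LYP-D3(BJ)/def2-SVP in the gas phase, in electronic energy, between the minima at the two ends of the path.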